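`C[C:8]([CH3:4])=[CH:1]/[C:3](C)=[N:6]/c1ccccc1Cl>>C[C:8](=[CH2:4])/[CH:1]=[C:3](/C)[NH:6]c1ccccc1Cl`

`CCC/[N:6]=[C:3](\C)[CH:1]=[C:8](C)[CH3:4]>>CCC[NH:6]/[C:3](C)=[CH:1]\[C:8](C)=[CH2:4]`

Each of the two reactions drawn here, read from left to right, is a [1,5] sigmatropic shift of hydrogen from a methyl group, cis to the imine carbon and facing the lone pair of nitrogen, to the nitrogen of a 1-azadiene, giving a dienamine.

What stays the same in both reactions is the chain that reacts: C4 is a methyl carbon on C8, C8 is double-bonded to C1, C1 is singly bonded to C3, and C3 is double-bonded to N6. C8 also carries a second methyl group, and C3 carries a methyl group of its own. Each starting molecule is an imine with a carbon-carbon double bond next to the imine carbon. In both reactions the H4-C4 bond breaks and the H4-N6 bond forms. Along the chain, C4-C8 rises to a double bond, C1-C3 rises to a double bond, C8-C1 drops to a single bond and C3-N6 drops to a single bond. One group is changed, and it sits directly on N6, a reacting atom that gains a bond. In the 2-chlorophenyl member, N6 carries a benzene ring with a chlorine on the ring carbon next to the one bonded to N6. In the propyl member, N6 carries a straight propyl chain, joined through its end carbon. Each product is a dienamine that ends in a methylene group at C4 and has N6 as its amine nitrogen, still carrying the changed group.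

Both levels use one set of geometries, optimised at B3LYP-D3(BJ)/def2-SVP; gaps of 1.0 kcal/mol or less are left uncalled; either member's barrier starts from the reactant at its lowest located minimum; the barriers are given in electronic energy, in the gas phase.

The 2-chlorophenyl member's barrier stands at 25.7 kcal/mol and the propyl member's at 23.6 kcal/mol at B3LYP-D3(BJ)/def2-SVP, a gap of 2.1 kcal/mol with the propyl member as the lower.

At ωB97M-V/def2-TZVP the calculation gives 29.2 kcal/mol for the 2-chlorophenyl member and 27.6 kcal/mol for the propyl member: the propyl member has the lower barrier, by 1.6 kcal/mol.

The change from B3LYP-D3(BJ)/def2-SVP to ωB97M-V/def2-TZVP moves the 2-chlorophenyl member's barrier by +3.5 kcal/mol and the propyl member's by +4.0 kcal/mol; the gap between the two, counted as the propyl member's barrier less the 2-chlorophenyl member's, changes from -2.1 kcal/mol to -1.6 kcal/mol, by 0.5 kcal/mol.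

Taking the counted pairs of the class together, 188 pairs of 146 reactions, a single barrier moves by a median of 4.0 kcal/mol, the gap of a pair by a median of 0.3 kcal/mol, signs left aside; eight of ten gaps stay within 0.8 kcal/mol; 106 of the pairs have a gap that is called at B3LYP-D3(BJ)/def2-SVP: at ωB97M-V/def2-TZVP the order is kept in 96 of these, turned round in none and too close to call in 10; the class's count takes in this pair too.

Turning to a further pair of the class, take the gap at B3LYP-D3(BJ)/def2-SVP as the estimate of the gap at ωB97M-V/def2-TZVP, usually to within 0.8 kcal/mol; against a gap's 0.3 kcal/mol, a barrier's own median move is 4.0 kcal/mol: twice as much or more; what is counted is what the change of level does to a pair's gap, not the error of either level.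

Worked on this pair: a move of 0.5 kcal/mol, within the allowance of 0.8 kcal/mol; and the order stands: the lower barrier is the propyl member's at B3LYP-D3(BJ)/def2-SVP and at ωB97M-V/def2-TZVP.

How often such an estimate holds was counted on some computed cases of the class; for further cases it may hold less often.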